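Two molecules meet in this step. In `CC(C)[C:2](C)=[C:8]=O`, C2 carries a methyl group and an isopropyl group and is double-bonded to C8, which is itself double-bonded to an oxygen. In `FC(F)[CH:9]=[O:6]`, C9 carries a hydrogen and a difluoromethyl group and is double-bonded to O6.

Two bonds form: C2-C9 and C8-O6 are the new bonds. C2-C8 and C9-O6 each drop to a single bond. The product `CC(C)[C@]1(C)C(=O)O[C@@H]1C(F)F` holds a four-membered ring.

How high is the barrier on the way to that ring? One saddle point can be quoted in several kinds of energy and from more than one starting point, so which number is meant, and where do the others lie?

The plain case needs a convention: barriers are counted from the separated molecules; unless something else is named they are given in electronic energy, in the gas phase, at ωB97M-V/def2-TZVP//B3LYP-D3(BJ)/def2-SVP. On that footing the two molecules face a barrier in electronic energy above the separated molecules at ωB97M-V/def2-TZVP//B3LYP-D3(BJ)/def2-SVP in the gas phase that comes to 22.4 kcal/mol.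

What happens once the vibrations enter? Zero-point motion comes first, and the step then shows a barrier in electronic energy with zero-point energy above the separated molecules at ωB97M-V/def2-TZVP//B3LYP-D3(BJ)/def2-SVP in the gas phase that comes to 23.8 kcal/mol.

The next kind of energy is enthalpy. The enthalpy of activation is the heat content of the saddle point minus that of the starting molecules, with the vibrational energy included. The calculation places here a barrier in enthalpy above the separated molecules at ωB97M-V/def2-TZVP//B3LYP-D3(BJ)/def2-SVP in the gas phase that comes to 23.1 kcal/mol.

And the free energy? The step carries a barrier in free energy (harmonic, 1 atm) above the separated molecules at ωB97M-V/def2-TZVP//B3LYP-D3(BJ)/def2-SVP in the gas phase that comes to 37.9 kcal/mol. A separate treatment of the low modes brings a barrier in free energy (low modes after Grimme, 1 atm) above the separated molecules at ωB97M-V/def2-TZVP//B3LYP-D3(BJ)/def2-SVP in the gas phase that comes to 37.9 kcal/mol. A change of standard state leaves the step with a barrier in free energy (harmonic, 1 M) above the separated molecules at ωB97M-V/def2-TZVP//B3LYP-D3(BJ)/def2-SVP in the gas phase that comes to 36.0 kcal/mol.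

Up to here the count has begun with the molecules apart. A second starting point lies at the reactant end of the path. What is the barrier from there? The computed path shows a barrier in electronic energy above the complex of the two partners at ωB97M-V/def2-TZVP//B3LYP-D3(BJ)/def2-SVP in the gas phase that comes to 26.2 kcal/mol. The same starting point carries a barrier in free energy (harmonic, 1 M) above the complex of the two partners at ωB97M-V/def2-TZVP//B3LYP-D3(BJ)/def2-SVP in the gas phase that comes to 30.3 kcal/mol.

How far apart do the two zeros lie? Counted from the complex of the two partners the barrier in electronic energy at B3LYP-D3(BJ)/def2-SVP in the gas phase is 6.9 kcal/mol higher than counted from the separated molecules. Keep basis-set superposition in mind: with a double-zeta basis, partners that sit close use each other's basis functions, so the complex and the saddle point both come out a few kcal/mol too low relative to the separated molecules.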